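`C[N-:7][N+:4]#[C:6]C(F)(F)F.C[C:8]#[C:5]C(F)F`

What happens to this ring-forming step if I swap the group on C6 for a different one?

Let's begin with that single change: the trifluoromethyl member has a trifluoromethyl group on C6, and the 4-nitrophenyl member has a 4-nitrophenyl group there. Everything else stays the same. N7 keeps its methyl group, C8 its methyl group and C5 its difluoromethyl group. Here is the trifluoromethyl reaction as drawn: `C[N-:7][N+:4]#[C:6]C(F)(F)F.C[C:8]#[C:5]C(F)F>>C[n:7]1[n:4][c:6](C(F)(F)F)[c:8](C)[c:5]1C(F)F`. In the other member, `C[N-][N+]#Cc1ccc([N+](=O)[O-])cc1` meets the same `CC#CC(F)F`.

Now read the drawing. C6-C8 forms and N7-C5 forms in the same step, and a ring of five atoms closes. C6 gains one of the new bonds, so the swapped group sits directly on a reacting atom. That leaves two questions. What does the swap do to the barrier? And what happens at each new bond?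

Take the barrier. The setting, unless another is named: electronic energy, ωB97M-V/def2-TZVP//B3LYP-D3(BJ)/def2-SVP, the gas phase, with a barrier measured from the complex of the two partners. For the swap on C6, going from the trifluoromethyl member to the 4-nitrophenyl member raises the barrier in electronic energy above the complex of the two partners at ωB97M-V/def2-TZVP//B3LYP-D3(BJ)/def2-SVP in the gas phase by 1.7 kcal/mol, from 11.7 kcal/mol to 13.4 kcal/mol.

Next, look at each transition state in turn. Charges are IAO charges and bond orders are Wiberg bond orders in the IAO basis, at B3LYP-D3(BJ)/def2-SVP. Begin with C6-C8, the bond at the changed atom, and hold it against N7-C5. Which has come further? For the first member, C6-C8 and N7-C5 are about equally far along at the transition state of the trifluoromethyl member. For the second, C6-C8 and N7-C5 are about equally far along at the transition state of the 4-nitrophenyl member. Side by side, the two members are about the same in the share of its change in bond order that C6-C8 has made, the share of its change in bond order that N7-C5 has made and the charge on C5, all at the transition state. As for the place on the path, the transition state is early in both members.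

Now for what differs, beginning at the changed atom: the charge on C6 at the transition state of the trifluoromethyl member, -0.08 e, is more negative than that at the transition state of the 4-nitrophenyl member, 0.02 e. Move to the other end of C6-C8, where the charge on C8 at the transition state of the trifluoromethyl member, 0.00 e, is more positive than that at the transition state of the 4-nitrophenyl member, -0.03 e. At the second new bond, the charge on N7 at the transition state of the 4-nitrophenyl member, -0.19 e, is more negative than that at the transition state of the trifluoromethyl member, -0.16 e.

Where does the step end? Compare the two products: the reaction energy in electronic energy between the minima at the two ends of the path at ωB97M-V/def2-TZVP//B3LYP-D3(BJ)/def2-SVP in the gas phase for the trifluoromethyl member, -110.9 kcal/mol, is lower than that for the 4-nitrophenyl member, -105.5 kcal/mol.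

Finally, here are the barriers from the method used for the geometries. The trifluoromethyl member has a barrier for the trifluoromethyl member of 9.2 kcal/mol in electronic energy above the complex of the two partners at B3LYP-D3(BJ)/def2-SVP in the gas phase. The 4-nitrophenyl member has a barrier for the 4-nitrophenyl member of 13.8 kcal/mol in electronic energy above the complex of the two partners at B3LYP-D3(BJ)/def2-SVP in the gas phase.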